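`CN1[CH2:4][CH:7]=[C:6](Cl)[CH2:9]1`

Both methylene carbons of the starting ring, C4 and C9, sit next to the same nitrogen, and that nitrogen carries a methyl group; the chlorine sits on C6, which is bonded to C9: `CN1[CH2:4][CH:7]=[C:6](Cl)[CH2:9]1>>Cn1[cH:4][cH:7][c:6](Cl)[cH:9]1.[H][H]`. The step drawn here, read from left to right, is a loss of dihydrogen from a five-membered ring (a 1,4-elimination across the ring).

The starting molecule, `CN1[CH2:4][CH:7]=[C:6](Cl)[CH2:9]1`, is a ring of five atoms: the nitrogen and four carbons. Going round the ring from the nitrogen, the atoms are C4, C7, C6 and C9, and then the nitrogen again. C7 and C6 share the one double bond of the ring. C7 bears one hydrogen, while C6 bears the chlorine and no hydrogen. C4 bears two hydrogens, H4 and a second one that stays in place. C9 also bears two hydrogens, H9 and a second one that stays in place. The methyl group and the chlorine sit on neither C4 nor C9.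

Two carbon-hydrogen bonds break in this step: H4-C4 and C9-H9. One new bond forms, H4-H9, between the two hydrogens that leave the ring, and that bond makes the second product, `[H][H]`. Within the ring, C4-C7 rises to a double bond, C6-C9 rises to a double bond, and C7-C6 drops to a single bond. The result is `Cn1[cH:4][cH:7][c:6](Cl)[cH:9]1`, a pyrrole ring in which C4 and C9 each bear one hydrogen, with the methyl group still on the nitrogen and the chlorine still on C6.

Gas phase, electronic energies, barriers from the reactant at its lowest located minimum; the geometries come from B3LYP-D3(BJ)/def2-SVP. From B3LYP/def2-SVP to B3LYP-D3(BJ)/def2-SVP this step's barrier goes from 48.5 kcal/mol to 46.9 kcal/mol: by -1.6 kcal/mol. The class's own record, 149 steps computed alike: a median move of -1.5 kcal/mol, eight of ten from -2.1 kcal/mol to -0.9 kcal/mol: this step lies inside that span. The barrier at B3LYP/def2-SVP with the class's median added came within 0.6 kcal/mol of the barrier at B3LYP-D3(BJ)/def2-SVP in eight of ten or more of these steps: allow for as much on a next step of the class. For this step too the sum came within the allowance: 47.0 kcal/mol, 0.1 kcal/mol from its barrier at B3LYP-D3(BJ)/def2-SVP.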